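`CC(=O)[CH2:4][C@H:5](C(F)(F)F)[O:6][CH:8]=[O:7]>>CC(=O)/[CH:4]=[CH:5]/C(F)(F)F.[O:6]=[CH:8][OH:7]`

`CC(=O)[CH2:4][C@H:5](c1ccccc1)[O:6][CH:8]=[O:7]>>CC(=O)/[CH:4]=[CH:5]/c1ccccc1.[O:6]=[CH:8][OH:7]`

The two reactions shown share their class: either one, taken from left to right as drawn, is an ester pyrolysis (syn elimination of an acid from a carboxylic or carbonic ester).

The reacting core is the same in both: on the left-hand side stands one molecule, a formate ester, in which C5 carries O6, O6 is joined to C8, C8 is double-bonded to O7, and C4 bears H4 and lies between C5 and a ketone carbonyl. On the right-hand side stand two molecules: an enone, which holds C4 and C5, and formic acid, built from O6, C8, O7 and H4. H4-O7 forms, H4-C4 breaks and C5-O6 breaks. C4-C5 rises to a double bond, O6-C8 rises to a double bond, and C8-O7 drops to a single bond. The one group that is changed sits on C5: the trifluoromethyl member has a trifluoromethyl group there, and the phenyl member has a phenyl group. On the left-hand side, that group stands directly on an atom whose bonds change, next to C4 and O6. On the right-hand side, it stands on the same C5, now one end of the enone's carbon-carbon double bond.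

The structures of reactants and products were optimised once, at B3LYP-D3(BJ)/def2-SVP, and both levels use them; what is compared throughout is the electronic reaction energy in the gas phase; right-hand side less left-hand side, taken between the separate, relaxed molecules of the two sides: that is either member's reaction energy; a difference of 1.0 kcal/mol or less is too close to call; above that, the lower reaction energy is the more negative or less positive one.

The reaction energies at B3LYP-D3(BJ)/def2-SVP are 19.7 kcal/mol (the trifluoromethyl member) and 13.5 kcal/mol (the phenyl member); the phenyl member's reaction energy is the lower of the two, by 6.2 kcal/mol.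

At B3LYP-D3(BJ)/def2-TZVP the trifluoromethyl member shows a reaction energy of 13.6 kcal/mol, the phenyl member one of 8.5 kcal/mol: a difference of 5.1 kcal/mol, and the phenyl member lies lower.

On paper, the phenyl member's reaction forwards and the trifluoromethyl member's backwards add up to an exchange, whose energy is the phenyl member's reaction energy less the trifluoromethyl member's.

Between B3LYP-D3(BJ)/def2-SVP and B3LYP-D3(BJ)/def2-TZVP the shifts in reaction energy are -6.1 kcal/mol for the trifluoromethyl member, -5.0 kcal/mol for the phenyl member; that takes the difference from -6.2 kcal/mol to -5.1 kcal/mol: a change of 1.1 kcal/mol.

The count for this class covers 204 pairs built from 220 reactions: the median sizes are 5.1 kcal/mol for the shift of a reaction energy and 0.5 kcal/mol for the change of a difference; in eight pairs out of ten the change stays at 0.9 kcal/mol or less; 128 pairs can be ranked at B3LYP-D3(BJ)/def2-SVP, and at B3LYP-D3(BJ)/def2-TZVP the ranking is unchanged in 114, reversed in none and lost, as too close, in 14; the pairs counted for the class include this pair.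

On a further pair from this class, the difference at B3LYP-D3(BJ)/def2-SVP is kept as the estimate at B3LYP-D3(BJ)/def2-TZVP, with 0.9 kcal/mol either way covering eight cases out of ten; the lower member stays the lower in 114 of 128 pairs that can be ranked; a difference changes by 0.5 kcal/mol in the median, a reaction energy on its own shifts by 5.1 kcal/mol: at least twice as much; what is measured is the change of level, not the error of either level.

Carried over unchanged, this pair's difference would be off by 1.1 kcal/mol, outside the 0.9 kcal/mol allowed; the phenyl member stays the lower member, at B3LYP-D3(BJ)/def2-SVP and at B3LYP-D3(BJ)/def2-TZVP.

How often such an estimate holds was counted on some computed cases of the class; for further cases it may hold less often.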